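Which bonds change between which atoms in the step `Cl[C:2]#[N+:9][O-:5].COC(=O)[C:3]1=[CH:7]C(=O)C=CC1=O>>COC(=O)[C@@:3]12C(=O)C=CC(=O)[C@@H:7]1[O:5][N:9]=[C:2]2Cl`, and what barrier does the calculation give for it?

As drawn, `Cl[C:2]#[N+:9][O-:5]` has a chlorine atom on C2, and C2 is triply bonded to N9. N9 carries a positive formal charge and is singly bonded to O5, which carries a negative formal charge. In `COC(=O)[C:3]1=[CH:7]C(=O)C=CC1=O` the reacting double bond is C3-C7, part of a six-membered ring that also holds two ketone carbonyl groups and a second carbon-carbon double bond. C3 bears the methyl ester group and one ring carbonyl group; C7 bears one hydrogen atom and the other ring carbonyl group. As drawn, from left to right, this step is a 1,3-dipolar cycloaddition of a nitrile oxide to an alkene.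

Two bonds form: C2-C3 joins the chlorine-bearing carbon to the ester-bearing ring carbon, and O5-C7 joins the oxygen end of the dipole to the ring carbon that holds the hydrogen atom. C2-N9 drops to a double bond, and C3-C7 drops to a single bond. At the saddle point the reacting atoms form a ring of five atoms.

The product `COC(=O)[C@@:3]12C(=O)C=CC(=O)[C@@H:7]1[O:5][N:9]=[C:2]2Cl` holds a new five-membered ring of C2, C3, C7, O5 and N9, fused to the six-membered ring through C3-C7, with no formal charge left on N9 or O5. In it C2 bears the chlorine atom, C3 bears the ester group and C2, and C7 bears O5 and its hydrogen atom; C3 and C7 are drawn as stereocentres.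

Counted from the complex of the two partners: electronic energies, gas phase, geometries from B3LYP-D3(BJ)/def2-SVP throughout. From the separated molecules this step's barrier at B3LYP-D3(BJ)/def2-SVP reads 0.1 kcal/mol; they first bind to a complex 9.5 kcal/mol below them, and from that complex the barriers here are counted. Keep basis-set superposition in mind: with a double-zeta basis, partners that sit close use each other's basis functions, so the complex and the saddle point both come out a few kcal/mol too low relative to the separated molecules. At B3LYP-D3(BJ)/def2-SVP this step's barrier is 9.6 kcal/mol, at ωB97M-V/def2-TZVP 12.4 kcal/mol: a move by +2.8 kcal/mol. The class's own record, 1,474 steps computed alike: a median move of +2.7 kcal/mol, eight of ten from +1.7 kcal/mol to +3.5 kcal/mol: this step lies inside that span. The barrier at B3LYP-D3(BJ)/def2-SVP with the class's median added came within 1.0 kcal/mol of the barrier at ωB97M-V/def2-TZVP in eight of ten or more of these steps: allow for as much on a next step of the class. For this step the sum is 12.3 kcal/mol and the barrier at ωB97M-V/def2-TZVP 12.4 kcal/mol: 0.1 kcal/mol apart, within the allowance; with nothing added the two barriers lie 2.8 kcal/mol apart; this step is itself among the 1,474 steps counted.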